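Let us put both reactions on the board and read them as drawn. The fluoro member is `C/[CH:7]=[CH:6]/[CH:5]=[CH:9]/Cl.FC[CH:4]=[O:1]>>C[C@@H:7]1[CH:6]=[CH:5][C@H:9](Cl)[O:1][C@H:4]1CF`. The oxazol-2-yl member keeps the same diene, `C/[CH:7]=[CH:6]/[CH:5]=[CH:9]/Cl`, and takes the aldehyde `[O:1]=[CH:4]Cc1ncco1`. On the diene, C7 bears a methyl group and C9 a chlorine, in both members. Now look at the aldehyde carbon, C4: it carries a hydrogen, O1 and a methylene. The one change sits on that methylene, a fluorine in one member and an oxazol-2-yl ring in the other. The varied group stands one carbon away from C4, an atom that gains a bond, and touches no reacting atom itself. Two bonds form, C7-C4 and C9-O1, and the product is a ring of six atoms. In the same step C6-C5 rises to a double bond, while C7-C6, C5-C9 and C4-O1 each drop to a single bond.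

From the structures the forecaster reasoned that the barrier would depend on how electron-poor the group makes the carbonyl. The forecaster expected a fluorine to draw density from C4 through the saturated carbon and to make C4 a better acceptor for C7. It thought the oxazol-2-yl ring would withdraw too, but mistakenly supposed that its ring electrons would partly give the density back, when in fact the saturated methylene keeps the ring out of conjugation with the carbonyl. The forecaster concluded that the fluoro member should have the lower barrier and guessed how wide the gap would be.

Energies are given in electronic energy at ωB97M-V/def2-TZVP//B3LYP-D3(BJ)/def2-SVP in the gas phase and a barrier is counted from the separated molecules, unless something else is named. The members are compared by their exo transition states, and the endo ones are left out. The blind forecast that the fluoro member would have the lower barrier does not hold: the barrier in electronic energy above the separated molecules at ωB97M-V/def2-TZVP//B3LYP-D3(BJ)/def2-SVP in the gas phase for the fluoro member, 25.7 kcal/mol, is higher than that for the oxazol-2-yl member, 23.3 kcal/mol. As for the margin, the blind forecast of 1.5 kcal/mol for the gap by which the fluoro member would lie below the other, both barriers taken in electronic energy above the separated molecules at ωB97M-V/def2-TZVP//B3LYP-D3(BJ)/def2-SVP in the gas phase, came out 3.9 kcal/mol too large. Side by side, the barrier in electronic energy above the separated molecules at ωB97M-V/def2-TZVP//B3LYP-D3(BJ)/def2-SVP in the gas phase of the oxazol-2-yl member lies 2.4 kcal/mol below that of the fluoro member.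

Now we turn to the two transition states. Bond orders are Wiberg bond orders in the IAO basis, at B3LYP-D3(BJ)/def2-SVP. The methylene with the changed group stands on C4. We take up C7-C4, then C9-O1, and then how evenly the two move. The two members are about the same in the mean share of their change in bond order that the two forming bonds have made, the share of its change in bond order that C7-C4 has made, the share of its change in bond order that C9-O1 has made and the synchronicity, all at the transition state. Inside one structure we can also set the two bonds against each other. At the transition state of the oxazol-2-yl member, C7-C4 is further along than C9-O1.

Where on the path do the two saddle points stand? The transition state is central in both members. And where does the step end? The reaction energy in electronic energy between the separate, relaxed molecules of the two sides at ωB97M-V/def2-TZVP//B3LYP-D3(BJ)/def2-SVP in the gas phase for the fluoro member, -33.3 kcal/mol, and that for the oxazol-2-yl member, -32.7 kcal/mol, are about the same. We close on the two barriers again, where the barrier in electronic energy above the separated molecules at B3LYP-D3(BJ)/def2-SVP in the gas phase for the fluoro member, 19.3 kcal/mol, is higher than that for the oxazol-2-yl member, 17.1 kcal/mol.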